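`COc1ccccc1[CH2:3][CH2:5][S@@:4](C)=[O:8]`

How does this reaction change when the group on C3 goes from 2-methoxyphenyl to 4-bromophenyl?

Let us begin with what stays the same in both reactions. Each reactant has a methyl group and O8 on S4, a two-carbon chain joining the ring to S4, and H3 on C3. The 2-methoxyphenyl member is drawn as `COc1ccccc1[CH2:3][CH2:5][S@@:4](C)=[O:8]>>COc1ccccc1[CH:3]=[CH2:5].C[S:4][OH:8]`, and the 4-bromophenyl member as `C[S@:4](=[O:8])[CH2:5][CH2:3]c1ccc(Br)cc1>>C[S:4][OH:8].Brc1ccc([CH:3]=[CH2:5])cc1`. In both, H3-O8 forms, H3-C3 breaks and C5-S4 breaks, all in the same step, while C3-C5 rises to a double bond and S4-O8 drops to a single bond.

The one change is the aryl group. It sits directly on C3, an atom that loses its bond to H3. What does that change do to the barrier, and what does it do to the bonds at each transition state?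

Before any energy, a word on the convention: the level is ωB97M-V/def2-TZVP//B3LYP-D3(BJ)/def2-SVP in the gas phase and the energies are given in electronic energy, unless something else is named; a barrier is counted from the reactant at its lowest located minimum. In the calculation, going from the 2-methoxyphenyl member to the 4-bromophenyl member lowers the barrier in electronic energy above the reactant at its lowest located minimum at ωB97M-V/def2-TZVP//B3LYP-D3(BJ)/def2-SVP in the gas phase by 2.1 kcal/mol, from 36.6 kcal/mol to 34.5 kcal/mol.

Now the transition states. For how far each bond has come, the bond orders are of Wiberg's kind, in the IAO basis, at B3LYP-D3(BJ)/def2-SVP. The group stands on C3. The bond to ask about now is H3-C3, with H3-O8 beside it, as both belong to the moving hydrogen. How far has each of the two come in the 2-methoxyphenyl member? At the transition state of the 2-methoxyphenyl member, H3-C3 and H3-O8 are about equally far along. And in the 4-bromophenyl member? H3-C3 and H3-O8 are about equally far along at the transition state of the 4-bromophenyl member.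

What of C5-S4, and of the lengths of all three bonds? Set side by side, the two members are about the same in the H3-O8 distance, the H3-C3 distance, the C5-S4 distance, the share of its change in bond order that H3-O8 has made, the share of its change in bond order that H3-C3 has made and the share of its change in bond order that C5-S4 has made, all at the transition state. Where on the path does each saddle point stand? The transition state is central in both members.

Where does each step end? At the end of the step, the calculation has it that the reaction energy in electronic energy between the separate, relaxed molecules of the two sides at ωB97M-V/def2-TZVP//B3LYP-D3(BJ)/def2-SVP in the gas phase for the 2-methoxyphenyl member, 20.0 kcal/mol, is higher than that for the 4-bromophenyl member, 18.2 kcal/mol.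

One last look at the two barriers: the barrier in electronic energy above the reactant at its lowest located minimum at B3LYP-D3(BJ)/def2-SVP in the gas phase for the 2-methoxyphenyl member, 25.2 kcal/mol, is higher than that for the 4-bromophenyl member, 23.6 kcal/mol.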